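Which bonds have to be made and broken in `CC(=O)O/[CH:1]=[CH:5]/[CH:3]=[CH2:2].C[C:8](c1ccccc1)=[S:4]>>CC(=O)O[C@H:1]1[CH:5]=[CH:3][CH2:2][C@:8](C)(c2ccccc2)[S:4]1`, and between which labelled atoms?

As drawn, from left to right, this step is a hetero-Diels-Alder reaction of a diene with a thiocarbonyl compound. Two bonds form, C2-C8 and C1-S4, and each of them joins one molecule to the other. To place them, start on the left side of the arrow. The diene `[CH2:2]=[CH:3]/[CH:5]=[CH:1]/OC(C)=O` is a chain of four carbons, read in the order C1, C5, C3, C2. C1 carries one hydrogen and the oxygen of an acetate ester group, C5 and C3 carry one hydrogen each, and C2 is a methylene end. The thiocarbonyl compound `C[C:8](=[S:4])c1ccccc1` is a thioketone: C8 is double-bonded to S4 and carries a methyl group and a phenyl group. The new bond C2-C8 links the methylene end of the chain to the thioketone carbon. The new bond C1-S4 links the carbon bearing the ester oxygen to the sulfur atom.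

What is gone on the product side is double-bond character, with no atom leaving the molecule. C1-C5 drops to a single bond. C2-C3 drops to a single bond. C8-S4 drops to a single bond. C3-C5 rises to a double bond.

The right side of the arrow holds one molecule, `CC(=O)O[C@H:1]1[CH:5]=[CH:3][CH2:2][C@:8](C)(c2ccccc2)[S:4]1`, with a six-membered ring made of S4, C1, C5, C3, C2 and C8. C1 and C8, the two ring carbons bonded to S4, are drawn as stereocentres.

One set of geometries, optimised at B3LYP-D3(BJ)/def2-SVP, serves both levels; electronic energies in the gas phase are used throughout; reaction energies are differences between the separate, relaxed molecules of the two sides. From M06-2X/def2-TZVP to ωB97M-V/def2-TZVP this step's reaction energy goes from -33.2 kcal/mol to -36.7 kcal/mol; that is a shift of -3.5 kcal/mol. For this class (160 counted steps), the median shift is -2.8 kcal/mol, with eight of ten between -4.3 kcal/mol and -1.4 kcal/mol; among those counted, this step lies inside that span. As to a further step of the class, the reaction energy at ωB97M-V/def2-TZVP is estimated as the one at M06-2X/def2-TZVP less 2.8 kcal/mol, with a margin of 1.5 kcal/mol, as far as that span reaches from the median; what the margin covers is the shift's spread among the counted steps, not the error of either level; the margin, 1.5 kcal/mol, is more than half of the median's 2.8 kcal/mol: the rule tells which way the reaction energy shifts rather than by how much. For this step the rule yields -33.2 kcal/mol less 2.8 kcal/mol, that is -36.0 kcal/mol; the value computed at ωB97M-V/def2-TZVP is -36.7 kcal/mol, 0.7 kcal/mol away, inside the margin; without the median shift the two values lie 3.5 kcal/mol apart.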